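`C[S@+]([O-])c1sc(Cl)c2c1[C:7](=[O:3])CCC2.[IrH+:1]<-1<-2<-3<-4<-5([O:5]CC[NH:6]5C)<-[c]5(C)[c]4(C)[c-]3([c]2([c]15C)C)C`

On both sides of the step the methylated ring stays on Ir1, a carbon chain still links N6 to O5, and the chlorine and the sulfinyl group stay on the thiophene ring. The step runs as follows: `C[S@+]([O-])c1sc(Cl)c2c1[C:7](=[O:3])CCC2.[IrH+:1]<-1<-2<-3<-4<-5([O:5]CC[NH:6]5C)<-[c]5(C)[c]4(C)[c-]3([c]2([c]15C)C)C>>C[S@+]([O-])c1sc(Cl)c2c1[C@@H:7]([OH:3])CCC2.[Ir+:1]<-1<-2<-3<-45([N:6](C)CC[O:5]5)<-[c-]5(C)[c]4(C)[c]3(C)[c]2(C)[c]15C`

What happens here is the reduction of a carbonyl group by an iridium hydride and the amine bound beside it. In the starting complex Ir1 carries pentamethylcyclopentadienyl and an amino alkoxide. Beside these ligands Ir1 holds the hydride H1, and N6 carries H6 and a methyl group. Both energies and geometries are those of a neural network potential named OrbMol v2. The whole is neutral, as the charges drawn on the metal and on its ring cancel. The two molecules make up a single complex at the start and at the end. By the drawing, C7-H1 and O3-H6 form while Ir1-H1 and N6-H6 break. The thiophene ring is fused to a carbocycle that holds C7, and the sulfinyl group sits on the thiophene carbon adjacent to the ring carbon bonded to C7. At the start C7 and O3 make up a ketone; at the end C7 is a stereocentre of an alcohol, and N6 carries its methyl group and the carbon chain beside the metal.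

The forecaster saw the structures, the type of step, the method and a remark on the start, but no number. The forecaster took the methylated ring and the anionic alkoxide to make the metal electron rich and H1 strongly hydridic, and judged H6 acidic enough for a hydrogen bond to O3 that organised the starting complex. It read the chlorine and the sulfinyl group as electron withdrawing, which made C7 a fairly good hydride acceptor despite some lost conjugation. It saw the ketone as only mildly hindered and judged that the bulky methylated ring cost little in a well-chosen orientation. It pictured a concerted, asynchronous outer-sphere step, with hydride transfer leading and the proton following, and thought that the hydrogen bond already present at the start kept the barrier modest. It reasoned that the amido N6 and the alkoxide O5 could donate lone pairs into the unsaturated product metal and that the new alcohol could hydrogen bond back, while the new carbon–hydrogen and oxygen–hydrogen bonds recovered most of the cost of the lost iridium–hydride bond and conjugation, leaving the step slightly uphill. At the transition state it placed the hydride well on its way from metal to carbon, with the metal bond stretched in part.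

OrbMol v2 aims to copy ωB97M-V/def2-TZVPD, and a small network trained at that level on like steps corrected its electronic energies. Electronic energies include no zero-point energy, and a hydrogen moves in this step. Counting starts at the first minimum, in gas-phase electronic energy. The computation finds a climb of 14.0 kcal/mol to the saddle point. Only one starting conformer and arrangement of the partners was followed. For the barrier the forecast was 11.0 kcal/mol, 3.0 kcal/mol too low. The step ends 2.8 kcal/mol above its start, which leaves 11.2 kcal/mol for the reverse step. For end minus start the forecast came to 4.0 kcal/mol, 1.2 kcal/mol too high.

At the transition state the hydride lies nearer to carbon than to the metal but still bridges both, and the proton is on the move. C7-H1 is 1.20 Å at the saddle and 1.10 Å in the product form. The guess for C7-H1 in the transition structure, 1.50 Å, came out 0.30 Å too long. Ir1-H1 passes from 1.59 Å in the reactant form to 2.01 Å at the transition state. For Ir1-H1 at the transition state the forecast stood at 1.74 Å, 0.27 Å too short. N6-H6 runs from 1.02 Å in the reactant form to 1.10 Å at the transition state. No length is given for O3-H6 at the saddle, where the method is less certain. In the product form O3-H6 is 0.99 Å. O3-C7 is 1.33 Å in the transition state, against 1.22 Å in the reactant form and 1.41 Å in the product form. Ir1-N6 is 2.16 Å in the reactant form, 2.12 Å in the transition state and 1.99 Å in the product form, and Ir1-O5 runs from 2.07 Å in the reactant form to 2.00 Å at the saddle and to 1.96 Å in the product form. The angle Ir1-H1-C7 measures 154° in the transition structure, and the angle N6-H6-O3 is 169° at the saddle point. The other steps of the cycle were not calculated.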